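In `CC(=O)/[CH:1]=[N+:7](/C)[O-:6].CC/[CH:2]=[CH:5]/C=O>>CC[C@H:2]1[O:6][N:7](C)[C@H:1](C(C)=O)[C@@H:5]1C=O`, two bonds have to be made: C1-C5 and O6-C2. Neither of them exists on the left of the arrow. C1-N7 drops to a single bond, and C5-C2 drops to a single bond as well. The step drawn here, read from left to right, is a 1,3-dipolar cycloaddition of a nitrone to an alkene.

What do the structures bring to this? C1 bears the acetyl group, N7 bears a methyl group and O6, C2 bears an ethyl group, and C5 bears the formyl group. In the product these atoms stand in a five-membered ring, running C2, O6, N7, C1, C5.

Where was the saddle point found? Its geometry and those of the minima on both sides come from optimisation at B3LYP-D3(BJ)/def2-SVP in the gas phase. At this saddle point the reacting atoms form a ring of five atoms, and its shape is exo. Every other level named below is a single point on those geometries.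

Two questions stay open. How high is the barrier at each level? And how far does each single point stand from the value at the level of the optimisation?

For all that comes next, unless the sentence names something else, read every energy as electronic energy at B3LYP-D3(BJ)/def2-SVP in the gas phase and every barrier as measured from the separated molecules.

The calculation starts from a barrier of 7.1 kcal/mol at B3LYP-D3(BJ)/def2-SVP in the gas phase, in electronic energy, above the separated molecules. The single point that keeps the method of the optimisation and changes the basis set yields a barrier of 6.8 kcal/mol at B3LYP-D3(BJ)/6-31G(d)//B3LYP-D3(BJ)/def2-SVP in the gas phase, in electronic energy, above the separated molecules. For the single point that changes the method and keeps the basis set, the computed value is a barrier of 6.2 kcal/mol at PBE0-D3(BJ)/def2-SVP//B3LYP-D3(BJ)/def2-SVP in the gas phase, in electronic energy, above the separated molecules. Two single points remain, with a third method on two basis sets. One of them yields a barrier of 12.9 kcal/mol at ωB97X-D/6-311+G(d,p)//B3LYP-D3(BJ)/def2-SVP in the gas phase, in electronic energy, above the separated molecules. The other yields a barrier of 15.0 kcal/mol at ωB97X-D/def2-TZVP//B3LYP-D3(BJ)/def2-SVP in the gas phase, in electronic energy, above the separated molecules.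

How far apart do the two ends of the step lie? At the level of the optimisation, the calculation has a reaction energy of -24.1 kcal/mol at B3LYP-D3(BJ)/def2-SVP in the gas phase, in electronic energy, between the separate, relaxed molecules of the two sides. The change of basis set brings a reaction energy of -24.4 kcal/mol at B3LYP-D3(BJ)/6-31G(d)//B3LYP-D3(BJ)/def2-SVP in the gas phase, in electronic energy, between the separate, relaxed molecules of the two sides. The second method brings a reaction energy of -31.4 kcal/mol at PBE0-D3(BJ)/def2-SVP//B3LYP-D3(BJ)/def2-SVP in the gas phase, in electronic energy, between the separate, relaxed molecules of the two sides. The third method, on its first basis set, brings a reaction energy of -26.0 kcal/mol at ωB97X-D/6-311+G(d,p)//B3LYP-D3(BJ)/def2-SVP in the gas phase, in electronic energy, between the separate, relaxed molecules of the two sides. On its second basis set comes a reaction energy of -24.4 kcal/mol at ωB97X-D/def2-TZVP//B3LYP-D3(BJ)/def2-SVP in the gas phase, in electronic energy, between the separate, relaxed molecules of the two sides.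

Now the second question, taken in the same order and for the barrier alone. Start with the change of basis set: in electronic energy in the gas phase, the change from B3LYP-D3(BJ)/def2-SVP to B3LYP-D3(BJ)/6-31G(d)//B3LYP-D3(BJ)/def2-SVP moves the barrier, counted from the separated molecules, by 0.3 kcal/mol: the two values count as about the same. For the second method, in electronic energy in the gas phase, the change from B3LYP-D3(BJ)/def2-SVP to PBE0-D3(BJ)/def2-SVP//B3LYP-D3(BJ)/def2-SVP moves the barrier, counted from the separated molecules, by 0.9 kcal/mol: the two values count as about the same. For the third method on its first basis set, in electronic energy in the gas phase, the change from B3LYP-D3(BJ)/def2-SVP to ωB97X-D/6-311+G(d,p)//B3LYP-D3(BJ)/def2-SVP raises the barrier, counted from the separated molecules, by 5.8 kcal/mol. On its second basis set, in electronic energy in the gas phase, the change from B3LYP-D3(BJ)/def2-SVP to ωB97X-D/def2-TZVP//B3LYP-D3(BJ)/def2-SVP raises the barrier, counted from the separated molecules, by 7.9 kcal/mol.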